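In `COC(OC)/[C:1]([CH3:3])=[CH:8]/[C:5](C)=[O:7]>>COC(OC)[C:1](=[CH2:3])/[CH:8]=[C:5](/C)[OH:7]` one bond has to be made, H3-O7, and one has to be broken, H3-C3. The step drawn here, read from left to right, is a [1,5] sigmatropic shift of hydrogen from a methyl group, cis to the carbonyl group, to the oxygen of an enone or enal, giving a dienol. On the left stands a neutral open-chain enone. C5 is the carbonyl carbon, doubly bonded to O7 and carrying a methyl group, and it is joined to C8, a vinylic carbon with one hydrogen. C8 is doubly bonded to C1, which carries two groups: the methyl group of C3, where H3 is one of three hydrogens, and a carbon with two methoxy groups and one hydrogen. C3 and O7 are the two ends of the five-atom chain C3, C1, C8, C5, O7. On the right stands a neutral open-chain dienol. H3 passes from C3 to O7, and O7 is now a hydroxyl oxygen on C5, beside the methyl group there. C3 keeps two hydrogens and is a terminal methylene carbon. C3-C1 rises to a double bond, and C8-C5 rises to a double bond. C1-C8 drops to a single bond, and C5-O7 drops to a single bond. Only the level of the energy changes: the geometries are those of B3LYP-D3(BJ)/def2-SVP; the energies are electronic, in the gas phase; each reaction energy is taken between the reactant and the product, each at its lowest located minimum. The reaction energy of this step is 4.8 kcal/mol at M06-2X/def2-TZVP, 6.3 kcal/mol at ωB97M-V/def2-TZVP; that is a shift of +1.5 kcal/mol. Among the 153 steps counted for this class, the median shift is +1.8 kcal/mol and eight of ten fall between +1.5 kcal/mol and +2.0 kcal/mol; among those counted, this step lies at the lower end of that span. With a further step of this class in hand, add 1.8 kcal/mol to its reaction energy at M06-2X/def2-TZVP to estimate the one at ωB97M-V/def2-TZVP, give or take 0.3 kcal/mol, that span's farthest reach from its median; such a margin covers the move from one level to the other and says nothing of the error left at the second. On this step: 4.8 kcal/mol plus 1.8 kcal/mol gives 6.6 kcal/mol; the value computed at ωB97M-V/def2-TZVP is 6.3 kcal/mol, 0.3 kcal/mol away, inside the margin.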